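`O=[C:7]1[CH:4]=[CH:5][C@@:9]1(F)c1ccco1`

The bonds at stake are C7-C9, C7-C4, C5-C9 and C4-C5, all in `O=[C:7]1[CH:4]=[CH:5][C@@:9]1(F)c1ccco1>>O=[C:7]=[CH:4]/[CH:5]=[C:9](/F)c1ccco1`. C7-C9 breaks. C7-C4 rises to a double bond, and C7 then carries two double bonds, one to oxygen and one to C4. C5-C9 rises to a double bond, and C4-C5 drops to a single bond. C9 keeps its fluorine and its furyl group. The four-membered ring of the reactant is gone in the product, which is an open chain.

The step drawn here, read from left to right, is an electrocyclic ring opening of a cyclobutenone to a vinylketene.

What is open? How high is the climb from the ring to the chain? What becomes of that figure when the kind of energy changes, and what becomes of it when the level of theory changes at fixed geometries? And where does the path end, measured from its start?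

Take the height. A figure for a barrier needs its terms stated. Energies are given in electronic energy at ωB97M-V/def2-TZVP//B3LYP-D3(BJ)/def2-SVP in the gas phase, unless something else is named, and a barrier is counted from the minimum at the reactant end of the path. On those terms the calculation finds a barrier of 26.1 kcal/mol in electronic energy above the minimum at the reactant end of the path at ωB97M-V/def2-TZVP//B3LYP-D3(BJ)/def2-SVP in the gas phase.

Is that the one number for this saddle point? From here on the structures stay as they are, and the kind of energy is what changes. Zero-point energy is the first term to enter, and the step shows a barrier of 24.5 kcal/mol in electronic energy with zero-point energy above the minimum at the reactant end of the path at ωB97M-V/def2-TZVP//B3LYP-D3(BJ)/def2-SVP in the gas phase.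

What does enthalpy bring? The enthalpy of activation is the enthalpy of the saddle point minus that of the reactant minimum, each made up of the electronic energy, the zero-point energy, the thermal energy of motion and the pressure-volume term. For this opening the calculation has a barrier of 24.5 kcal/mol in enthalpy above the minimum at the reactant end of the path at ωB97M-V/def2-TZVP//B3LYP-D3(BJ)/def2-SVP in the gas phase.

And free energy? The step comes out with a barrier of 24.5 kcal/mol in free energy (harmonic, 1 atm) above the minimum at the reactant end of the path at ωB97M-V/def2-TZVP//B3LYP-D3(BJ)/def2-SVP in the gas phase. The treatment of the low modes is one further choice, and it brings a barrier of 24.5 kcal/mol in free energy (low modes after Grimme, 1 atm) above the minimum at the reactant end of the path at ωB97M-V/def2-TZVP//B3LYP-D3(BJ)/def2-SVP in the gas phase. The standard state is another, and it brings a barrier of 24.5 kcal/mol in free energy (harmonic, 1 M) above the minimum at the reactant end of the path at ωB97M-V/def2-TZVP//B3LYP-D3(BJ)/def2-SVP in the gas phase. With both choices made, the step has a barrier of 24.5 kcal/mol in free energy (low modes after Grimme, 1 M) above the minimum at the reactant end of the path at ωB97M-V/def2-TZVP//B3LYP-D3(BJ)/def2-SVP in the gas phase.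

What happens when the geometries stay and the functional and basis set change? Side by side, the barrier in electronic energy above the minimum at the reactant end of the path in the gas phase, always with the saddle point and the minima on both sides as optimised at B3LYP-D3(BJ)/def2-SVP, comes to 21.3 kcal/mol at B3LYP-D3(BJ)/def2-SVP, 23.1 kcal/mol at PBE0-D3(BJ)/def2-TZVP, 26.8 kcal/mol at ωB97X-D/6-311+G(d,p), 26.0 kcal/mol at ωB97X-D/def2-TZVP and 26.1 kcal/mol at ωB97M-V/def2-TZVP.

How large is each shift against the level of the geometries? For the first of the hybrid functionals, going from B3LYP-D3(BJ)/def2-SVP to PBE0-D3(BJ)/def2-TZVP//B3LYP-D3(BJ)/def2-SVP, in electronic energy in the gas phase, raises the barrier, counted from the minimum at the reactant end of the path, by 1.9 kcal/mol. In the calculation with the split-valence triple-zeta Pople basis, going from B3LYP-D3(BJ)/def2-SVP to ωB97X-D/6-311+G(d,p)//B3LYP-D3(BJ)/def2-SVP, in electronic energy in the gas phase, raises the barrier, counted from the minimum at the reactant end of the path, by 5.5 kcal/mol. With the same functional in the other basis, going from B3LYP-D3(BJ)/def2-SVP to ωB97X-D/def2-TZVP//B3LYP-D3(BJ)/def2-SVP, in electronic energy in the gas phase, raises the barrier, counted from the minimum at the reactant end of the path, by 4.8 kcal/mol.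

Where does the step lead? The opening has a -5.6 kcal/mol reaction energy in electronic energy between the minima at the two ends of the path at ωB97M-V/def2-TZVP//B3LYP-D3(BJ)/def2-SVP in the gas phase. The same opening has a -12.9 kcal/mol reaction energy in electronic energy between the minima at the two ends of the path at B3LYP-D3(BJ)/def2-SVP in the gas phase.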